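I look at what the forecaster looked at: `COC(=O)CC[C:5](C)=[O+:1][BH-:9](C)C>>COC(=O)CC[C@@H:5](C)[O:1][B:9](C)C`.

The step drawn here, read from left to right, is a hydride shift from boron to carbon in the Lewis adduct of a borane and a carbonyl compound.

The forecaster reasoned that O1 was already bound to the negatively charged B9. It reasoned that this left C5 strongly electrophilic, with much of the positive charge on that carbon.

I check the drawing and commit to what it shows. On the left, O1 is doubly bonded to C5 and singly bonded to B9. O1 carries the plus charge and B9 the minus charge. B9 also holds H9 and two methyl groups. C5 holds a methyl group and a two-carbon chain that ends in the ester group. On the right, the former H9 sits on C5. O1 is singly bonded to C5 and bonded to B9, and B9 keeps its two methyl groups. Both formal charges are gone. So H9-C5 forms, B9-H9 breaks and C5-O1 drops to a single bond.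

Back to the forecaster. The forecaster pictured H9 moving the short distance from B9 to C5. The forecaster expected the step to be strongly downhill, since the formal charges would vanish and a strong boron-oxygen bond would result. A strongly downhill step with so polarized an electrophile should reach its transition state early. The forecaster judged the main cost to be the bending of the boron-hydrogen bond toward C5. It judged the main gain to be the electrophilic carbon. From that balance it guessed a barrier. At the transition state the boron-hydrogen bond should be only moderately stretched, and the new carbon-hydrogen bond should still be long.

Now I turn to the calculation. Energies come next, and the level is ωB97M-V/def2-TZVP//B3LYP-D3(BJ)/def2-SVP in the gas phase and the energies are given in electronic energy, unless something else is named; a barrier is counted from the minimum at the reactant end of the path.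

How high is the climb? The calculation puts the step at a barrier of 7.1 kcal/mol in electronic energy above the minimum at the reactant end of the path at ωB97M-V/def2-TZVP//B3LYP-D3(BJ)/def2-SVP in the gas phase. The blind forecast of 12.0 kcal/mol for the barrier in electronic energy above the minimum at the reactant end of the path at ωB97M-V/def2-TZVP//B3LYP-D3(BJ)/def2-SVP in the gas phase came out 4.9 kcal/mol too high.

And the step as a whole? Its balance is a -45.1 kcal/mol reaction energy in electronic energy between the minima at the two ends of the path at ωB97M-V/def2-TZVP//B3LYP-D3(BJ)/def2-SVP in the gas phase.

What does the path look like? The path runs in one stage.

I commit to that and go to the atoms. Take the bond that breaks. The reactant end has a B9-H9 distance of 1.23 Å at the reactant end of the path. The optimised structure of the transition state has a B9-H9 distance of 1.25 Å at the transition state. The forecast of 1.33 Å for B9-H9 came out 0.08 Å too long, which counts as a hit.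

Now the bond that forms. The product end has an H9-C5 distance of 1.10 Å at the product end of the path. The transition state has an H9-C5 distance of 1.96 Å at the transition state. The forecast of 1.58 Å for H9-C5 came out 0.38 Å too short.

Next I want the electrons. By bond order is meant the Wiberg bond order in the IAO basis, by charge the IAO charge, at B3LYP-D3(BJ)/def2-SVP. I take the boron and the moving hydrogen along the path. The reactant end has B9 with a charge of 0.08 e at the reactant end of the path and H9 with a charge of -0.05 e. The transition state has B9 with a charge of 0.14 e at the transition state and H9 with a charge of -0.04 e.

I stay at that point for the bonds themselves. The two drawn to change carry a bond order of 0.09 for H9-C5 and a bond order of 0.80 for B9-H9. The two around oxygen carry a bond order of 1.44 for C5-O1 and a bond order of 0.48 for B9-O1.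

How far have the bonds come? H9-C5 has covered 7% of the way to its product bond order. B9-H9 has covered 14% of the way to its product bond order. The two forming and breaking bonds have made 11% of their change in bond order on average. The blind forecast that the transition state would be early holds: this is an early transition state.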